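In `C=[C:7]=[C:5]([C-:1]=[NH2+:9])[C:2](N)=O>>C=[C:7]=[C:5]=[C:1]([C:2](N)=O)[NH2:9]`, C2-C1 forms. C2-C5 breaks. The steps of one class all share one pattern of changing bonds between the same elements; in this step a carbon-carbon bond forms, a carbon-carbon bond breaks, a carbon-carbon single bond becomes a double bond and a carbon-nitrogen double bond becomes a single bond; the members are steps that start from one molecule, taken from a public data set and computed anew. Of a structure only the changing bonds, and which of them have an atom in common, decide on membership; 9 non-hydrogen atoms is the largest member's size.

What is the reactant? It is a neutral molecule that carries two formal charges. C5 has three carbon neighbours: C7, C1 and C2. C7 stands between C5 and a terminal methylene group, with a double bond to each. C1 bears a formal negative charge and no hydrogen, and a double bond joins it to N9. N9 bears two hydrogens and a formal positive charge. C2 is the carbon of a primary amide group.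

Which atom changes its neighbour? C2 does: it is bonded to C5 in the reactant and to C1 in the product.

What happens at C1? C1-N9 drops to a single bond, and C1-C5 rises to a double bond.

What is new in the product? It has no formal charges, and a chain of three cumulated double bonds ends at C1. C1 now bears the amino nitrogen N9 and the amide carbon C2, and C5 bears no group beyond C7 and C1.

What do the reacting atoms form at the saddle point? Three of the five labelled atoms form a ring there.

Both barriers count from the minimum at the reactant end of the path, at B3LYP-D3(BJ)/def2-SVP in the gas phase, with geometries and harmonic frequencies of that level; in this class one molecule passes through the saddle point. No vibration is ever at rest; what all of them keep at absolute zero is the zero-point energy, and its change enters the barrier. In electronic energy the barrier is 40.4 kcal/mol, with zero-point energy 38.7 kcal/mol: this step's correction comes to -1.7 kcal/mol. Counted over 114 of the class's steps, the correction has a median of -1.7 kcal/mol; the middle four fifths reach from -2.2 kcal/mol to -1.3 kcal/mol; the step told here lies inside that range. With 1.7 kcal/mol taken off, the electronic barrier met the barrier with zero-point energy within 0.5 kcal/mol in at least four of five counted steps; the same serves for a further step of the class. For this step the median correction gives 38.7 kcal/mol, the computed barrier 38.7 kcal/mol: a gap of 0.0 kcal/mol, inside the margin.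

How often such an estimate holds was counted on some computed cases of the class; for further cases it may hold less often.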